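`CN(C)C(=O)[CH2:3][CH2:1][O:7][C:4](C)=[O:8]`

The bonds of this step change inside a ring of six atoms, H3, C3, C1, O7, C4 and O8, in the reaction `CN(C)C(=O)[CH2:3][CH2:1][O:7][C:4](C)=[O:8]>>C[C:4]([OH:8])=[O:7].CN(C)C(=O)[CH:3]=[CH2:1]`. The step drawn here, read from left to right, is an ester pyrolysis (syn elimination of an acid from a carboxylic or carbonic ester). In the reactant, C3 carries the dimethylamide group and H3, while C1 is bonded to C3 and to the ester oxygen O7. O8 is the carbonyl oxygen on C4. Two bonds break, H3-C3 and C1-O7, and one forms, H3-O8. As drawn, C3-C1 rises to a double bond. O7-C4 also rises to a double bond, and C4-O8 drops to a single bond.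

How high is the saddle point of this change above the reactant? And what does that height become when the kind of energy, the level of theory and the medium are varied? What follows is electronic energy at ωB97M-V/def2-TZVP on geometries from B3LYP-D3(BJ)/def2-SVP in the gas phase wherever nothing else is named, with each barrier counted from the reactant at its lowest located minimum. On this footing the step carries a 45.0 kcal/mol barrier in electronic energy above the reactant at its lowest located minimum at ωB97M-V/def2-TZVP//B3LYP-D3(BJ)/def2-SVP in the gas phase.

The kind of energy is the first thing to vary. Zero-point energy enters with a 41.0 kcal/mol barrier in electronic energy with zero-point energy above the reactant at its lowest located minimum at ωB97M-V/def2-TZVP//B3LYP-D3(BJ)/def2-SVP in the gas phase. Enthalpy then comes in with a 40.8 kcal/mol barrier in enthalpy above the reactant at its lowest located minimum at ωB97M-V/def2-TZVP//B3LYP-D3(BJ)/def2-SVP in the gas phase. The free energy of activation is the difference in free energy between the saddle point and the reactant, the quantity that enters a rate expression for the step. Its plain form appears here as a 41.6 kcal/mol barrier in free energy (harmonic, 1 atm) above the reactant at its lowest located minimum at ωB97M-V/def2-TZVP//B3LYP-D3(BJ)/def2-SVP in the gas phase. A separate treatment of the low modes brings a 41.3 kcal/mol barrier in free energy (low modes after Grimme, 1 atm) above the reactant at its lowest located minimum at ωB97M-V/def2-TZVP//B3LYP-D3(BJ)/def2-SVP in the gas phase. The standard state remains. Under the other convention, the harmonic route gives a 41.6 kcal/mol barrier in free energy (harmonic, 1 M) above the reactant at its lowest located minimum at ωB97M-V/def2-TZVP//B3LYP-D3(BJ)/def2-SVP in the gas phase. The route through the low modes gives a 41.3 kcal/mol barrier in free energy (low modes after Grimme, 1 M) above the reactant at its lowest located minimum at ωB97M-V/def2-TZVP//B3LYP-D3(BJ)/def2-SVP in the gas phase.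

The level of theory is the second thing to vary, with the structures held in place. In the calculation, keeping the structures of the saddle point and of the minima on both sides as B3LYP-D3(BJ)/def2-SVP gave them, the barrier in electronic energy above the reactant at its lowest located minimum in the gas phase is 41.3 kcal/mol at B3LYP-D3(BJ)/def2-SVP, 45.7 kcal/mol at B3LYP/6-31G(d), 45.6 kcal/mol at ωB97X-D/6-311+G(d,p), 45.2 kcal/mol at ωB97X-D/def2-SVP and 45.0 kcal/mol at ωB97M-V/def2-TZVP. Each of these can be set against the level that supplied the geometries. Going from B3LYP-D3(BJ)/def2-SVP to B3LYP/6-31G(d)//B3LYP-D3(BJ)/def2-SVP, in electronic energy in the gas phase, raises the barrier, counted from the reactant at its lowest located minimum, by 4.4 kcal/mol. Two further shifts belong beside it: going from B3LYP-D3(BJ)/def2-SVP to ωB97X-D/6-311+G(d,p)//B3LYP-D3(BJ)/def2-SVP, in electronic energy in the gas phase, raises the barrier, counted from the reactant at its lowest located minimum, by 4.3 kcal/mol, and going from B3LYP-D3(BJ)/def2-SVP to ωB97X-D/def2-SVP//B3LYP-D3(BJ)/def2-SVP, in electronic energy in the gas phase, raises the barrier, counted from the reactant at its lowest located minimum, by 3.9 kcal/mol.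

Continuum models of two solvents are the last thing varied. For the first solvent, going from the gas phase to a conductor-like polarizable continuum model of acetonitrile at B3LYP-D3(BJ)/def2-SVP, in electronic energy, moves the barrier, counted from the reactant at its lowest located minimum, by 0.9 kcal/mol, which counts as about the same, while going from the gas phase to the SMD (solvation model based on density) continuum model of acetonitrile at B3LYP-D3(BJ)/def2-SVP, in electronic energy, raises the barrier, counted from the reactant at its lowest located minimum, by 1.1 kcal/mol. For the second solvent, going from the gas phase to a conductor-like polarizable continuum model of toluene at B3LYP-D3(BJ)/def2-SVP, in electronic energy, moves the barrier, counted from the reactant at its lowest located minimum, by 0.5 kcal/mol, which counts as about the same, while going from the gas phase to the SMD (solvation model based on density) continuum model of toluene at B3LYP-D3(BJ)/def2-SVP, in electronic energy, moves the barrier, counted from the reactant at its lowest located minimum, by 0.6 kcal/mol, which counts as about the same.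

The step leads to the two products, the acid and the unsaturated amide. The path ends with a reaction energy in electronic energy between the minima at the two ends of the path at B3LYP-D3(BJ)/def2-SVP in the gas phase that comes to 11.5 kcal/mol. The calculation closes on a reaction energy in electronic energy between the minima at the two ends of the path at ωB97M-V/def2-TZVP//B3LYP-D3(BJ)/def2-SVP in the gas phase that comes to 11.9 kcal/mol.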